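The question is how high the barrier of the step `C1CC[S:6]C1.C/C=C/[CH2:5][Cl:3]>>C/C=C/[CH2:5][S+:6]1CCCC1.[Cl-:3]` stands and what its transition state looks like. The answer starts from what the forecaster could see: the structures, the bonds that change, the level, the medium and what was asked. It could see no number of the calculation.

The step drawn here, read from left to right, is a bimolecular alkylation of a sulfide by an alkyl halide to a sulfonium salt.

Partner A is `C1CC[S:6]C1`, which bears S6, and partner B is `C/C=C/[CH2:5][Cl:3]`, which bears Cl3 and C5. Partner A is a saturated five-membered ring. Its sulfur, S6, is bonded to two ring carbons. In partner B, C5 is a methylene carbon that bears Cl3 and stands next to a double bond, and the far end of that double bond carries a methyl group. S6-C5 forms and C5-Cl3 breaks, which leaves a sulfonium cation with S6 formally positive, beside a chloride anion.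

The forecaster pictured the sulfur attacking C5 from the side opposite the chlorine. The forecaster reasoned that the step should be close to thermoneutral in the electronic energy, so the transition state should sit near the middle of the path. The forecaster thought the double bond next to C5 would stabilise the transition state and lower the barrier relative to a saturated primary chloride. It reasoned that the ring should make the sulfur a somewhat more willing attacker than the sulfur of an open-chain sulfide. The forecaster judged chlorine an adequate leaving group. From the complex of the two partners, the forecaster expected a barrier of the size that a neutral sulfide displacing chloride from an activated primary carbon should have. For the transition state the forecaster expected C5-Cl3 and S6-C5 to be elongated by a comparable fraction. It reasoned that S6-C5 should be slightly the longer of the two, because sulfur is large and soft.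

Geometry comes next. The three atoms at the reacting centre span an angle S6-C5-Cl3 of 158° at the transition state. For the bond to chlorine, the optimised structures have C5-Cl3 measuring 1.86 Å at the reactant end of the path and C5-Cl3 measuring 2.49 Å at the transition state. The forecast of 2.32 Å for C5-Cl3 came out 0.17 Å too short. The sulfur side of the path has S6-C5 measuring 1.86 Å at the product end of the path and S6-C5 measuring 2.77 Å at the transition state. The forecast of 2.42 Å for S6-C5 came out 0.35 Å too short.

How far have the two bonds travelled in electronic terms? Here, by bond order is meant the Wiberg bond order in the IAO basis, by charge the IAO charge, at B3LYP-D3(BJ)/ma-def2-SVP (with p functions on hydrogen). The saddle point carries a bond order of 0.22 for S6-C5 at the transition state and a bond order of 0.34 for C5-Cl3. S6-C5 stands at 24% of its change in bond order, and C5-Cl3 stands at 63% of its change in bond order. The two forming and breaking bonds have made 43% of their change in bond order on average, and the structure has a synchronicity of 0.55 at the transition state. The blind forecast that the transition state would be central holds: the transition state is central. As for the shape of the path, the path has a single stage, and along the path S6-C5 lags behind C5-Cl3.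

Next the charge. Partner A has given up 0.21 e of charge at the transition state, and partner B has taken up 0.21 e of charge at the transition state. Atom by atom, the calculation assigns -0.04 e on S6 at the reactant end of the path and 0.13 e on S6 at the transition state. The central carbon has -0.20 e on C5 at the reactant end of the path and -0.10 e on C5 at the transition state. The leaving atom has -0.21 e on Cl3 at the reactant end of the path and -0.71 e on Cl3 at the transition state.

The frontier orbitals come next. Partner A offers the HOMO of partner A at -6.2 eV at B3LYP-D3(BJ)/ma-def2-SVP (with p functions on hydrogen), and partner B offers the LUMO of partner B at -0.8 eV at B3LYP-D3(BJ)/ma-def2-SVP (with p functions on hydrogen). The gap from the HOMO of partner B to the LUMO of partner A at B3LYP-D3(BJ)/ma-def2-SVP (with p functions on hydrogen), 7.5 eV, is larger than the gap from the HOMO of partner A to the LUMO of partner B at B3LYP-D3(BJ)/ma-def2-SVP (with p functions on hydrogen), 5.3 eV.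

That leaves the energy of the step. Energies are given in electronic energy at ωB97M-V/def2-TZVP//B3LYP-D3(BJ)/ma-def2-SVP (with p functions on hydrogen) in a conductor-like polarizable continuum model of acetonitrile, unless something else is named, and a barrier is counted from the complex of the two partners; the geometries were optimised in that medium too. Distortion is the opening item. The electronic distortion energy of partner A at B3LYP-D3(BJ)/ma-def2-SVP (with p functions on hydrogen) in a conductor-like polarizable continuum model of acetonitrile, 0.1 kcal/mol, is smaller than that of partner B, 13.2 kcal/mol. The two partners then meet with an electronic interaction energy of -9.2 kcal/mol between the two distorted partners at the transition state at B3LYP-D3(BJ)/ma-def2-SVP (with p functions on hydrogen) in a conductor-like polarizable continuum model of acetonitrile.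

The barrier itself closes the answer. On the geometries optimised at B3LYP-D3(BJ)/ma-def2-SVP (with p functions on hydrogen), the saddle point's and those of the minima on both sides, the barrier in electronic energy above the complex of the two partners in a conductor-like polarizable continuum model of acetonitrile comes to 8.7 kcal/mol at B3LYP-D3(BJ)/ma-def2-SVP (with p functions on hydrogen), 11.2 kcal/mol at B3LYP-D3(BJ)/def2-TZVP, 19.8 kcal/mol at M06-2X/def2-TZVP, 18.8 kcal/mol at ωB97X-D/def2-TZVP and 19.2 kcal/mol at ωB97M-V/def2-TZVP. The blind forecast of 21.0 kcal/mol for the barrier in electronic energy above the complex of the two partners at ωB97M-V/def2-TZVP//B3LYP-D3(BJ)/ma-def2-SVP (with p functions on hydrogen) in a conductor-like polarizable continuum model of acetonitrile came out 1.8 kcal/mol too high, which counts as a hit.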